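`O=c1o[cH:7][cH:6][cH:1][c:2]1Cl.FC(F)[C:8]#[CH:5]>>O=C1O[C@H:7]2[CH:6]=[CH:1][C@:2]1(Cl)[C:8](C(F)F)=[CH:5]2`

`O=c1o[cH:7][cH:6][cH:1][c:2]1F.FC(F)[C:8]#[CH:5]>>O=C1O[C@@H:7]2[CH:6]=[CH:1][C@@:2]1(F)[C:8](C(F)F)=[CH:5]2`

Read from left to right, both reactions drawn here are of one class: each is a Diels-Alder reaction of a 2-pyrone with an alkyne.

In the chloro member and the fluoro member alike, the alkyne is the same molecule: C8 carries a difluoromethyl group, and C5, at the other end of the triple bond, carries a hydrogen. The other molecule in each reaction is a six-membered ring of five carbons and one oxygen. Around the ring stand the carbonyl carbon, the ring oxygen, C7, C6, C1 and C2. Two bonds form in both reactions: C2-C8 and C7-C5. No bond breaks. C6-C7 and C2-C1 each drop to a single bond, C1-C6 rises to a double bond, and C8-C5, a triple bond in the alkyne, is a double bond in the product. One group separates the members: chlorine on C2 in the chloro member, fluorine on C2 in the fluoro member. It sits directly on an atom that gains a bond, and next to the carbonyl carbon. Each product is a bicycle with C2 and C7 as bridgeheads, joined by three two-atom bridges: C1 and C6, C8 and C5, and the carbonyl carbon with the ring oxygen. The halogen remains on C2, and the difluoromethyl group stands on the neighbouring C8.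

The two barriers have the same kind of zero: the separated molecules; each structure is optimised at B3LYP-D3(BJ)/def2-SVP, and the harmonic frequencies are computed on it at the same level; all barriers here come from one level, B3LYP-D3(BJ)/def2-SVP, in the gas phase; a gap is called only where it is larger than 1.0 kcal/mol; the free energies are for 298.15 K, each molecule taken as an ideal gas at 1 atm; from two separated molecules a barrier in free energy also counts the free motion that is lost when the two move as one at the saddle point, which the electronic energy leaves out.

In electronic energy the barrier is 16.1 kcal/mol for the chloro member and 14.8 kcal/mol for the fluoro member; the fluoro member's is the lower by 1.3 kcal/mol.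

In free energy the calculation gives 29.9 kcal/mol for the chloro member and 28.5 kcal/mol for the fluoro member; the gap is 1.4 kcal/mol, and the lower barrier is the fluoro member's.

The barriers move by +13.8 kcal/mol for the chloro member and by +13.7 kcal/mol for the fluoro member between electronic energy and free energy: the gap (the fluoro member's barrier less the chloro member's) goes from -1.3 kcal/mol to -1.4 kcal/mol and so moves by 0.1 kcal/mol.

Across 533 counted pairs of 315 reactions in this class, the same change of the kind of energy moves a barrier by 13.3 kcal/mol in the median and a pair's gap by 0.6 kcal/mol, sizes without sign; eight of ten gaps move by 1.9 kcal/mol or less; counted over the 344 pairs whose gap is called in electronic energy: the same order in free energy in 265, the other order in 4, too close to call in 75; this pair is one of those counted.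

Turning to a further pair of the class, what the gap is in electronic energy serves as the estimate in free energy, and eight of ten stay within 1.9 kcal/mol of that; against a gap's 0.6 kcal/mol, a barrier's own median move is 13.3 kcal/mol: twice as much or more; what is counted is what the change of the kind of energy does to a pair's gap, not the error of the harmonic treatment.

Worked on this pair: a move of 0.1 kcal/mol, within the allowance of 1.9 kcal/mol; and the order stands: the lower barrier is the fluoro member's in electronic energy and in free energy.

How often such an estimate holds was counted on some computed cases of the class; for further cases it may hold less often.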